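Let us read the changing bonds straight off the drawing: `C/[CH:8]=[CH:5]\[OH:7].[NH:4]=[CH2:3]>>C[CH:8]([NH:4][CH3:3])[CH:5]=[O:7]`. We have an enol bearing a methyl group on its double bond, and beside it the smallest imine. Two bonds form, C3-H7 and C8-N4, and one breaks, O7-H7; the product is an aldehyde with a methylamino group on the neighbouring carbon. In the calculation, where the path begins, the two partners lie side by side in one complex.

Bond by bond, the Wiberg order (IAO basis, at B3LYP-D3(BJ)/def2-SVP) at the reactant end of the path, then at the transition state, then at the product end: C3-H7 0.00, 0.47, 0.96; C8-N4 0.00, 0.38, 1.01; O7-H7 0.85, 0.40, 0.00; C5-O7 1.08, 1.38, 1.94; C8-C5 1.82, 1.43, 0.96; C3-N4 2.05, 1.43, 1.03.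

O7-H7 is the hydroxyl bond of the enol, and C8-N4 joins the methyl-bearing carbon of the enol to the imine nitrogen. For these bonds we write on the board that among the bonds that form or break the one furthest along at the transition state is O7-H7, which breaks, at 53% of its change in bond order; the one least far along is C8-N4, which forms, at 38%. H7 is the hydroxyl hydrogen that ends up in the new methyl group on nitrogen. O7-H7 and C3-H7 make up 51% and 49% of the stretching of the three forming and breaking bonds in the transition state's imaginary mode (1403i cm-1): the largest shares.

In e, and once more in the order reactant end of the path, transition state, product end, the named atoms bear these IAO charges, at B3LYP-D3(BJ)/def2-SVP: H7 0.35, 0.24, 0.13; O7 -0.46, -0.43, -0.38; C5 0.06, 0.15, 0.26; C8 -0.23, -0.11, -0.04; N4 -0.39, -0.36, -0.40; C3 -0.09, -0.28, -0.27.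

C3 is the methylene carbon of the imine, bonded to N4 as drawn and, in the product, to the former H7 as well. For it the calculation finds that among the named atoms C3 has become more negative by 0.19 e on the way to the transition state, more than any other. C8 is the enol carbon that carries the methyl group, with C5 next to it. On that side of the six-membered ring of reacting atoms, the largest shift toward positive charge among the named atoms on the way to the transition state is C8's: 0.12 e.

The Wiberg orders of an atom's own changing bonds, summed at the reactant end of the path, then at the transition state, then at the product end: C3 (C3-H7 and C3-N4): 2.05, 1.90, 1.99, with a value at the transition state that is neither its lowest nor its highest by as much as 0.10; C8 (C8-N4 and C8-C5): 1.82, 1.81, 1.97, with a value at the transition state that is neither its lowest nor its highest by as much as 0.10.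

For the enol and the imine passing through this ring, the computed climb is a barrier of 39.6 kcal/mol in electronic energy above the separated molecules at ωB97M-V/def2-TZVP//B3LYP-D3(BJ)/def2-SVP in the gas phase.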